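I start with the structure as drawn: `C[Se@:8](=[O:6])[C:5](C)(C(C(F)F)C(F)F)[CH3:7]`. Se8 carries a methyl group and the oxygen O6, and it is bonded to C5. C5 carries two methyl groups and a methine carbon. That methine carbon bears two difluoromethyl groups. So two kinds of hydrogen sit one carbon away from C5: those on a methyl group and the one on the methine.

That gives me a fork. I write the methyl hydrogen path: `C[Se@:8](=[O:6])[C:5](C)(C(C(F)F)C(F)F)[CH3:7]>>C[Se:8][OH:6].C[C:5](C(C(F)F)C(F)F)=[CH2:7]`. Here H7-O6 forms, H7-C7 breaks and C5-Se8 breaks. C7-C5 rises to a double bond, and Se8-O6 drops to a single bond. I write the methine hydrogen path: `C[Se@@:8](=[O:6])[C:5](C)(C)[CH:4](C(F)F)C(F)F>>C[Se:8][OH:6].C[C:5](C)=[C:4](C(F)F)C(F)F`. Here H4-O6 forms, H4-C4 breaks and C5-Se8 breaks. C4-C5 rises to a double bond, and Se8-O6 drops to a single bond. The reactants drawn for the two paths are mirror images, but either enantiomer can take either path. One bond forms and two break on each path. The selenium product is the same on both: `C[Se]O`. The alkenes differ: `C=C(C)C(C(F)F)C(F)F` and `CC(C)=C(C(F)F)C(F)F`.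

Before I touch a number, I set down a forecaster's reasoning from the structures alone. The forecaster reasoned that the carbon losing its hydrogen would take on partial negative charge. It argued that anything stabilising that charge would lower the barrier. The forecaster thought that the two difluoromethyl groups on C4 would make H4 far more acidic than H7. It expected a penalty from the groups on C4 and C5 pressing against each other. It judged that this penalty would be smaller than the acidity advantage. The forecaster expected that the methine hydrogen path would have the lower barrier, and it guessed a size for the gap.

What follows is electronic energy at ωB97M-V/def2-TZVP on geometries from B3LYP-D3(BJ)/def2-SVP in the gas phase, with each barrier counted from the reactant at its lowest located minimum, wherever nothing else is named. On the ordering of the two barriers: the blind forecast that the methine hydrogen path would have the lower barrier holds: the barrier in electronic energy above the reactant at its lowest located minimum at ωB97M-V/def2-TZVP//B3LYP-D3(BJ)/def2-SVP in the gas phase on the methine hydrogen path, 18.9 kcal/mol, is lower than that on the methyl hydrogen path, 24.7 kcal/mol. The blind forecast of 3.0 kcal/mol for the gap by which the methine hydrogen path would lie below the other, both barriers taken in electronic energy above the reactant at its lowest located minimum at ωB97M-V/def2-TZVP//B3LYP-D3(BJ)/def2-SVP in the gas phase, came out 2.8 kcal/mol too small.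

I still need the transition states. Bond changes come next, and I need a measure for them. The bond orders are of Wiberg's kind, in the IAO basis, at B3LYP-D3(BJ)/def2-SVP.

I take the methyl hydrogen path. Its saddle point shows H7-O6 measuring 1.33 Å at the transition state of the methyl hydrogen path and H7-C7 measuring 1.29 Å. I compare the two bonds of the moving hydrogen. At the transition state of the methyl hydrogen path, H7-C7 and H7-O6 are about equally far along. Then I set the bond to selenium against the carbon-hydrogen bond. C5-Se8 and H7-C7 are about equally far along at the transition state of the methyl hydrogen path.

Now the methine hydrogen path. Its saddle point has H4-O6 measuring 1.25 Å at the transition state of the methine hydrogen path and H4-C4 measuring 1.36 Å. Again I compare the two bonds of the moving hydrogen. At the transition state of the methine hydrogen path, H4-O6 and H4-C4 are about equally far along. Where do the two saddle points sit on their paths? The transition state is central in both paths.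

Time to commit to a verdict. The methine hydrogen path is favoured over the methyl hydrogen path, of the paths computed. In numbers, the barrier in electronic energy above the reactant at its lowest located minimum at ωB97M-V/def2-TZVP//B3LYP-D3(BJ)/def2-SVP in the gas phase of the methine hydrogen path lies 5.8 kcal/mol below that of the methyl hydrogen path. A second pair of barriers stands beside these: the barrier in electronic energy above the reactant at its lowest located minimum at B3LYP-D3(BJ)/def2-SVP in the gas phase on the methine hydrogen path, 12.7 kcal/mol, is lower than that on the methyl hydrogen path, 17.0 kcal/mol. I turn to the products. The reaction energy in electronic energy between the separate, relaxed molecules of the two sides at ωB97M-V/def2-TZVP//B3LYP-D3(BJ)/def2-SVP in the gas phase on the methyl hydrogen path, -1.6 kcal/mol, and that on the methine hydrogen path, -1.2 kcal/mol, are about the same.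

What separates the two saddle points? I ask how far the three bonds have come. The mean share of their change in bond order that the three forming and breaking bonds have made at the transition state of the methyl hydrogen path, 45%, and that at the transition state of the methine hydrogen path, 43%, are about the same. And how evenly do they move? The synchronicity at the transition state of the methyl hydrogen path, 0.96, is larger than that at the transition state of the methine hydrogen path, 0.89. One distance remains, the bond to selenium. C5-Se8 at the transition state of the methine hydrogen path, 2.43 Å, is shorter than that bond at the transition state of the methyl hydrogen path, 2.60 Å. Does the barrier go along with that distance here?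

In this pair the lower barrier in electronic energy above the reactant at its lowest located minimum at ωB97M-V/def2-TZVP//B3LYP-D3(BJ)/def2-SVP in the gas phase goes with the shorter C5-Se8 distance at the transition state.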